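`Clc1ccc([C:10]([CH:5]=[C:2]=[O:9])=[O:4])cc1.C[C:1](C(F)(F)F)=[O:6]>>C[C@@:1]1(C(F)(F)F)[O:4][C:10](c2ccc(Cl)cc2)=[CH:5][C:2](=[O:9])[O:6]1`

`CCOC(=O)[C:10](=[O:4])[CH:5]=[C:2]=[O:9].C[C:1](C(F)(F)F)=[O:6]>>CCOC(=O)[C:10]1=[CH:5][C:2](=[O:9])[O:6][C@:1](C)(C(F)(F)F)[O:4]1`

As drawn, from left to right, either reaction is a [4+2] cycloaddition of an alpha-oxoketene with a carbonyl compound to a 1,3-dioxin-4-one.

Both the 4-chlorophenyl member and the ethoxycarbonyl member use the same ketone partner: a carbonyl carbon, C1, carrying a methyl group and a trifluoromethyl group, with O6 as its carbonyl oxygen. The other partner in each is built on the same chain of four atoms: O4, C10, C5 and C2. O4 is a ketone oxygen on C10. C5 carries one hydrogen and is joined to C2 by the ketene double bond, and C2 is double-bonded in turn to O9. The two ends of that chain meet the carbonyl group of the ketone, and two bonds form: O4-C1 and C2-O6. Neither reaction breaks a bond outright. The double bonds shift instead: C1-O6 drops to a single bond, O4-C10 drops to a single bond, C5-C2 drops to a single bond, and C10-C5 rises to a double bond. O9 stays outside the new ring as a carbonyl oxygen on C2.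

The one group that changes sits on C10. In the 4-chlorophenyl member it is a benzene ring with chlorine opposite the point of attachment. In the ethoxycarbonyl member it is an ester group, joined to C10 through its carbonyl carbon. C10 takes on no new neighbour, but it stands next to O4, which gains the new bond to C1. Each product is a six-membered ring holding two oxygens, with the methyl and trifluoromethyl groups on one ring carbon and the changed group on a ring double bond.

One set of geometries, from B3LYP-D3(BJ)/def2-SVP, serves both levels; for either member a barrier is the height above the separated molecules; the numbers compared are electronic energies in the gas phase; two barriers that lie 1.0 kcal/mol or less apart count as too close to call.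

For the 4-chlorophenyl member the barrier at M06-2X/def2-TZVP is 5.2 kcal/mol, for the ethoxycarbonyl member it is 7.2 kcal/mol; the 4-chlorophenyl member's is the lower by 2.0 kcal/mol.

The barriers at ωB97M-V/def2-TZVP are 3.6 kcal/mol for the 4-chlorophenyl member and 5.7 kcal/mol for the ethoxycarbonyl member: the 4-chlorophenyl member has the lower one, by 2.1 kcal/mol.

From M06-2X/def2-TZVP to ωB97M-V/def2-TZVP the 4-chlorophenyl member's barrier moves by -1.6 kcal/mol and the ethoxycarbonyl member's by -1.5 kcal/mol: the gap (the ethoxycarbonyl member's barrier less the 4-chlorophenyl member's) goes from +2.0 kcal/mol to +2.1 kcal/mol and so moves by 0.1 kcal/mol.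

Over 628 counted pairs, made of 377 reactions of this class, a gap moves by 0.3 kcal/mol in the median where a barrier moves by 1.3 kcal/mol (sizes alone), and by 0.6 kcal/mol or less in eight pairs of ten; 302 of the pairs have a gap that is called at M06-2X/def2-TZVP: at ωB97M-V/def2-TZVP the order is kept in 245 of these, turned round in none and too close to call in 57; this pair is among those counted.

Where a further pair of the class comes in, carry the gap over from M06-2X/def2-TZVP to ωB97M-V/def2-TZVP unchanged and allow 0.6 kcal/mol, which covers eight cases of ten; a single barrier is another matter: its median move, 1.3 kcal/mol, is at least twice the gap's, 0.3 kcal/mol; what is counted is how the change of level carries through a pair, not the error of either level.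

This pair's own move of the gap, 0.1 kcal/mol, lies within the 0.6 kcal/mol of eight in ten; the pair's order holds: the 4-chlorophenyl member has the lower barrier at M06-2X/def2-TZVP and at ωB97M-V/def2-TZVP.

How often such an estimate holds was counted on some computed cases of the class; for further cases it may hold less often.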